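Start with what hangs on the reacting atoms in `FC(F)(F)c1ccc([C:1]#[CH:9])cc1.Cl[B:3](Cl)[Cl:4]>>FC(F)(F)c1ccc(/[C:1](=[CH:9]/[B:3](Cl)Cl)[Cl:4])cc1`. As drawn, from left to right, this step is a haloboration of an alkyne, boron and the halogen adding to one side over four centres. The left side holds two separate molecules. One is an aryl alkyne: C1 carries the benzene ring, C9 carries a single hydrogen, and a triple bond joins C1 and C9. The ring has a trifluoromethyl group at the position para to C1. The other molecule is boron trichloride, with three chlorines on B3, one of them labelled Cl4. The right side holds one molecule, a chlorinated alkene that carries a dichloroboryl group. Two bonds are new on that side. C9-B3 forms, which places the boron on the carbon bearing the hydrogen. C1-Cl4 forms, which places the chlorine on the carbon bearing the ring. One bond is gone: B3-Cl4 breaks, as Cl4 passes from boron to C1. C9-C1 drops to a double bond. In the product, B3 has two chlorines and C9 as its three neighbours. Across the double bond, as drawn, Cl4 and B3 stand on the same side, while the ring on C1 and B3 on C9 stand on opposite sides. Each reaction energy is taken between the separate, relaxed molecules of the two sides; the comparison is of electronic energies in the gas phase; both levels are run on one set of geometries, from B3LYP-D3(BJ)/def2-SVP. At B3LYP-D3(BJ)/def2-SVP this step's reaction energy is -21.4 kcal/mol; at ωB97M-V/def2-TZVP it is -17.6 kcal/mol; that is a shift of +3.8 kcal/mol. In this class, with 62 steps counted, the median shift is +3.8 kcal/mol and eight of ten fall between +2.6 kcal/mol and +4.3 kcal/mol; this step is among those counted and lies inside that span. With a further step of this class in hand, the class's rule gives that step's reaction energy at ωB97M-V/def2-TZVP as the one at B3LYP-D3(BJ)/def2-SVP plus 3.8 kcal/mol, allowing 1.2 kcal/mol (how far that span reaches from its median); that margin is on the change of level alone. On this step -21.4 kcal/mol plus 3.8 kcal/mol gives -17.6 kcal/mol, which is the value computed at ωB97M-V/def2-TZVP to the tenth.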